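The forecaster could see the drawn structures and which bonds change, and it could see no number of the calculation. The reaction as drawn is `Fc1c(F)c(F)c([C:9](/[CH:7]=[CH:6]\[CH3:4])=[O:1])c(F)c1F>>Fc1c(F)c(F)c(/[C:9](=[CH:7]/[CH:6]=[CH2:4])[OH:1])c(F)c1F`. The step drawn here, read from left to right, is a [1,5] sigmatropic shift of hydrogen from a methyl group, cis to the carbonyl group, to the oxygen of an enone or enal, giving a dienol.

In the reactant, C4 is a methyl carbon attached to C6, C6 is double-bonded to C7, and C7 is attached to the carbonyl carbon C9. C9 also bears O1 and the pentafluorophenyl ring. On the product side, the former H4 sits on O1 and C4 is a terminal methylene carbon. H4-C4 breaks and H4-O1 forms. C4-C6 rises to a double bond and C7-C9 rises to a double bond. C6-C7 drops to a single bond and C9-O1 drops to a single bond.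

The forecaster reasoned that the cis arrangement placed the methyl group and the carbonyl oxygen on the same side, with no costly rotation needed. It reasoned that turning a ketone into a dienol had to be an uphill change. The forecaster argued that this uphill character should push the transition state toward the product side. The pentafluorophenyl group was thought to pull electron density from the carbonyl and make O1 a weaker acceptor of the migrating hydrogen, which should raise the barrier. The forecaster judged that the twisted aryl ring gave the new diene poor conjugation. The breaking carbon-hydrogen bond was expected to be stretched beyond its normal value at the saddle point. The forming oxygen-hydrogen bond was expected to be still long, with the hydrogen already nearer oxygen than a symmetric picture would give. Such a geometry should mark a late transition state. The forecaster concluded that the barrier should combine the cost of breaking a carbon-hydrogen bond in a pericyclic fashion, the uphill change and the entropic cost of freezing the ring.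

The energies come next. Energies are given in free energy (low modes after Grimme, 1 atm) at ωB97M-V/def2-TZVP//B3LYP-D3(BJ)/def2-SVP in the gas phase and a barrier is counted from the reactant at its lowest located minimum, unless something else is named. Between the two ends of the step the calculation gives a reaction energy of 9.8 kcal/mol at ωB97M-V/def2-TZVP//B3LYP-D3(BJ)/def2-SVP in the gas phase, in free energy (low modes after Grimme, 1 atm), between the reactant and the product, each at its lowest located minimum. The passage over the saddle point requires a barrier of 29.3 kcal/mol at ωB97M-V/def2-TZVP//B3LYP-D3(BJ)/def2-SVP in the gas phase, in free energy (low modes after Grimme, 1 atm), above the reactant at its lowest located minimum. The blind forecast of 34.0 kcal/mol for the barrier in free energy (low modes after Grimme, 1 atm) above the reactant at its lowest located minimum at ωB97M-V/def2-TZVP//B3LYP-D3(BJ)/def2-SVP in the gas phase was 4.7 kcal/mol too high.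

The geometry of the migrating hydrogen is the next question. The breaking bond begins with H4-C4 measuring 1.10 Å at the reactant end of the path, and the optimised saddle point has H4-C4 measuring 1.39 Å at the transition state. The forecast of 1.45 Å for H4-C4 was 0.06 Å too long, which counts as a hit. The forming bond ends with H4-O1 measuring 0.97 Å at the product end of the path, and the saddle point has H4-O1 measuring 1.25 Å at the transition state. The forecast of 1.20 Å for H4-O1 was 0.05 Å too short, which counts as a hit.

The electronic description comes from two further quantities. By bond order is meant the Wiberg bond order in the IAO basis, by charge the IAO charge, at B3LYP-D3(BJ)/def2-SVP. Around the migrating hydrogen the saddle point shows an H4-C4 bond order of 0.43 at the transition state and an H4-O1 bond order of 0.42. In the carbon chain stand a C4-C6 bond order of 1.40 and a C6-C7 bond order of 1.42. Toward the oxygen stand a C7-C9 bond order of 1.35 and a C9-O1 bond order of 1.40. For the migrating atom the calculation has H4 with a charge of 0.16 e at the reactant end of the path and H4 with a charge of 0.27 e at the transition state. At the carbon it leaves stand C4 with a charge of -0.40 e at the reactant end of the path and C4 with a charge of -0.44 e at the transition state. At the oxygen that receives it stand O1 with a charge of -0.40 e at the reactant end of the path and O1 with a charge of -0.42 e at the transition state.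

Progress along the path can now be stated. H4-C4 stands at 55% of its change in bond order, and H4-O1 stands at 51% of its change in bond order. On average the two forming and breaking bonds stand at 53% of their change in bond order, with a synchronicity of 0.96 at the transition state. H4-C4 and H4-O1 are about equally far along at the transition state, and along the path the bonds change in one stage. As for the position of the saddle point on the path, the blind forecast that the transition state would be late does not hold: the transition state is central.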